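I begin with the drawing: `c1c(cccc1)[C@@H]1[C@@H]([C:8](C(=O)O1)=[CH2:6])c1ccccc1.F[C:7](F)F>>O=C1O[C@@H]([C@H](c2ccccc2)[C:8]1[CH2:6][C:7](F)(F)F)c1ccccc1`. The ring of the substrate has five atoms, one of them an oxygen. One ring carbon is a carbonyl carbon, and the ring oxygen is bonded to it. Two neighbouring ring carbons each carry a phenyl group. C8 is bonded to the carbonyl carbon and to one of those phenyl-bearing carbons. C8 also holds C6 by a double bond, and C6 carries two hydrogens and no other group. C7 is the carbon of the trifluoromethyl radical, with three fluorines on it. In kind, the step is an attack of a carbon radical on the unsubstituted end of an alkene that bears a carbonyl group. I list the changes. C6-C7 forms. C6-C8 becomes single. Nothing breaks as drawn. In the product C8 is the radical carbon, between the carbonyl carbon and the phenyl-bearing carbon. Now I put my questions down. How far apart are C6 and C7 at the saddle point? How much has C6-C8 stretched there? What is the barrier? Where does the step finish? I take the double bond as my reference: it has C6-C8 measuring 1.32 Å at the path's start. The saddle point shows C6-C7 at 2.43 Å at the saddle point, with a C6-C8 distance of 1.34 Å in the transition structure. The product shows C6-C7 at 1.51 Å at the end of the path, with C6-C8 at 1.48 Å at the path's product end. I turn to the energies. For these, the scale is gas-phase free energy (low modes treated after Grimme, 1 atm and 298 K), from the complex of both partners. Both geometries and energies come from OrbMol v2, a neural network potential. I write down a barrier of 3.8 kcal/mol for this step. I close the step with a -37.1 kcal/mol reaction energy from start to end of the path. The start is one located arrangement of the partners, in one conformer, which need not be the lowest. The potential mimics ωB97M-V/def2-TZVPD.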